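Notes to self on the ring contraction of `[H]/N=[C:5]1/C[C:3](N)=[N:2][O:9]1` to `[H]/N=C1/CC2(N)ON12`.

The forecaster's first thought on seeing the structures was about rings. It reasoned that the reactant would be an easy five-membered ring, and that the product would have to pay for a four-membered ring fused to a three-membered one. The forecaster argued that the conjugation around the ring double bond and around the exocyclic imine would be given up as well. From this the forecaster concluded that the step should cost a lot of energy, and that the transition state should therefore look like the product. On the neighbouring groups, the forecaster thought that the amino group on C3 might ease the closure onto that carbon somewhat, and that the imine on C5 should keep that carbon open to attack by N2. The forecaster judged that none of this could pay for giving up a strong carbon-oxygen single bond while building the small rings, and it reasoned that the barrier should be high. For the geometry, the forecaster pictured the new carbon-nitrogen contact as well on its way but unfinished, and it expected the old carbon-oxygen bond to be strongly stretched with the oxygen already bridging across.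

Now the bookkeeping from the drawings, with labels: `[H]/N=[C:5]1/C[C:3](N)=[N:2][O:9]1>>[H]/N=[C:5]1/C[C:3]2(N)[N:2]1[O:9]2`. C5-N2 forms. C3-O9 forms. C5-O9 breaks. The double bond C3-N2 drops to a single bond. N2 and O9 stay bonded to each other on both sides of the arrow, so in effect that pair swaps its partners: O9 moves from C5 to C3, N2 picks up C5 while keeping C3. The methylene between C3 and C5 is untouched, and so are the amino group and the exocyclic imine. At the saddle point the reacting atoms C5, N2, C3 and O9 make a ring of four atoms.

Geometry comes next, bond by bond. For the new carbon-nitrogen bond the optimised saddle point has C5-N2 at 1.74 Å at the transition state, on its way to C5-N2 at 1.48 Å at the product end of the path. The blind forecast of 1.75 Å for C5-N2 at the transition state was 0.01 Å too long, which counts as a hit. The bond that is given up starts as C5-O9 at 1.37 Å at the reactant end of the path and stands as C5-O9 at 1.64 Å at the transition state. On this distance, the forecast of 1.90 Å for C5-O9 was 0.26 Å too long. The third contact, the one that makes the three-membered ring, shows up as C3-O9 at 1.77 Å, and C5-O9 at the transition state, 1.64 Å, is shorter than C3-O9, 1.77 Å.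

How far along is each bond electronically? A convention to fix for these notes: by bond order is meant the Wiberg bond order in the IAO basis, by charge the IAO charge, at B3LYP-D3(BJ)/def2-SVP. In those terms C5-N2 has made 54% of its change in bond order at the transition state, C3-O9 has made 45% of its change in bond order and C5-O9 has made 49% of its change in bond order. The former double bond appears as C3-N2 with a bond order of 1.06. Also worth writing down: on average the three forming and breaking bonds stand at 49% of their change in bond order, the calculation assigns a synchronicity of 0.96 at the transition state, and along the path the bonds change in one stage. Regarding where the saddle point sits on the path, the blind forecast that the transition state would be late does not hold: this is a central transition state.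

Charges, reactant against saddle point, atom by atom. O9 carries a charge of -0.25 e on O9 at the reactant end of the path and then a charge of -0.35 e on O9 at the transition state. C3 carries a charge of 0.23 e on C3 at the reactant end of the path and then a charge of 0.39 e on C3 at the transition state.

Last, the energies. Convention for these: what follows is electronic energy at M06-2X/def2-TZVP on geometries from B3LYP-D3(BJ)/def2-SVP in the gas phase wherever nothing else is named, with each barrier counted from the minimum at the reactant end of the path. The product side of the path comes with a reaction energy of 42.8 kcal/mol in electronic energy between the minima at the two ends of the path at M06-2X/def2-TZVP//B3LYP-D3(BJ)/def2-SVP in the gas phase. To check how the functional matters, I note a 93.2 kcal/mol barrier in electronic energy above the minimum at the reactant end of the path at B3LYP-D3(BJ)/def2-SVP in the gas phase. A second check is a 90.0 kcal/mol barrier in electronic energy above the minimum at the reactant end of the path at ωB97M-V/def2-TZVP//B3LYP-D3(BJ)/def2-SVP in the gas phase. The number to remember for this step is a 92.0 kcal/mol barrier in electronic energy above the minimum at the reactant end of the path at M06-2X/def2-TZVP//B3LYP-D3(BJ)/def2-SVP in the gas phase. The blind forecast of 55.0 kcal/mol for the barrier in electronic energy above the minimum at the reactant end of the path at M06-2X/def2-TZVP//B3LYP-D3(BJ)/def2-SVP in the gas phase was 37.0 kcal/mol too low.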